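On the left of this drawing, `COc1ccc([S@:2]([CH2:7][CH3:3])=[O:8])cc1>>[CH2:3]=[CH2:7].COc1ccc([S:2][OH:8])cc1`, the sulfur S2 carries three groups: the oxygen O8, an ethyl group and an aryl ring with a methoxy group para to the sulfur. As drawn, from left to right, this step is a sulfoxide syn elimination.

For a synthetic chemist, the ethyl group is the part of the reactant to look at. Its methylene carbon C7 is bonded directly to S2. Its methyl carbon C3 is bonded to C7 and carries three hydrogens, one of them named H3. Apart from hydrogens, C3 bears only C7, and C7 bears only C3 and S2, with no further substituent on either carbon. The sulfur is drawn with a defined configuration in the reactant, and the product side shows none. The ring and its methoxy group carry no labels and take no part in the bond changes as drawn.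

The labels tell which bonds change. H3-C3 breaks and H3-O8 forms: that hydrogen passes from carbon to the oxygen on sulfur. C7-S2 breaks, and the two-carbon piece comes off the sulfur. C3-C7 rises to a double bond, and S2-O8 drops to a single bond.

Two molecules come out of the step. One is ethene, `[CH2:3]=[CH2:7]`, in which C3 and C7 now bear two hydrogens each. The other is the sulfenic acid `COc1ccc([S:2][OH:8])cc1`, in which S2 now bears the aryl ring and O8, and O8 bears the former H3.

The geometries come from B3LYP-D3(BJ)/def2-SVP; the barriers, electronic energies in the gas phase, count from the reactant at its lowest located minimum. The barrier of this step: 34.7 kcal/mol at M06-2X/def2-TZVP; 36.4 kcal/mol at ωB97M-V/def2-TZVP; the move, +1.7 kcal/mol. Over 62 steps of the class, computed alike, that change has a median of +1.6 kcal/mol; its middle eight tenths run from +1.2 kcal/mol to +1.8 kcal/mol: this step lies inside that span. The barrier at M06-2X/def2-TZVP with the class's median added came within 0.4 kcal/mol of the barrier at ωB97M-V/def2-TZVP in eight of ten or more of these steps: allow for as much on a next step of the class. This step's own sum, 36.3 kcal/mol, misses its barrier at ωB97M-V/def2-TZVP by 0.1 kcal/mol: within the allowance; with nothing added the two barriers lie 1.7 kcal/mol apart; this step is one of the 62 steps counted.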